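The ring of five reacting atoms at the saddle point belongs to this reaction: `C=C[C:4]#[N+:6][O-:7].FC(F)(F)/[N:9]=[CH:5]/c1ccccc1>>C=C[C:4]1=[N:6][O:7][C@H:5](c2ccccc2)[N:9]1C(F)(F)F`. As drawn, from left to right, this step is a 1,3-dipolar cycloaddition of a nitrile oxide to an imine.

One partner is the nitrile oxide `C=C[C:4]#[N+:6][O-:7]`. Its reacting chain has three atoms. C4 is triple-bonded to N6, which carries a formal positive charge, and N6 is singly bonded to O7, which carries a formal negative charge. C4 also bears a vinyl group, and the carbon-carbon double bond of that group is drawn unchanged on both sides of the arrow.

The other partner is the imine `FC(F)(F)/[N:9]=[CH:5]/c1ccccc1`. Its double bond joins N9 and C5. N9 bears a trifluoromethyl group, and C5 bears a phenyl ring and one hydrogen.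

Two bonds must form, and they link the ends of the three-atom chain to the two atoms of the imine double bond. C4-N9 forms, joining the carbon of the nitrile oxide to the imine nitrogen. O7-C5 forms, joining the oxygen of the nitrile oxide to the imine carbon. C4-N6 drops from a triple to a double bond, and N9-C5 drops to a single bond. N6-O7 is drawn as a single bond on both sides of the arrow, while the formal charges on N6 and O7 are gone from the drawn product.

What is new in `C=C[C:4]1=[N:6][O:7][C@H:5](c2ccccc2)[N:9]1C(F)(F)F` is a five-membered ring holding one oxygen and two nitrogens. In that ring C5 is now a stereocentre, drawn as one mirror form, and it keeps the phenyl ring and the hydrogen. The vinyl group stays on C4 and the trifluoromethyl group stays on N9.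

B3LYP-D3(BJ)/def2-SVP for energies, geometries and harmonic frequencies alike, ideal gases at 298.15 K and 1 atm each; in this class two molecules meet at the saddle point, and barriers count from the separated molecules. The Gibbs free energy of activation is the electronic barrier plus the changes in zero-point energy and thermal enthalpy, plus the entropy term, which is minus the temperature times the change in entropy. 7.2 kcal/mol in electronic energy, 20.7 kcal/mol in free energy: a correction of +13.5 kcal/mol. By itself the entropy term is +13.4 kcal/mol: two molecules that moved freely are one unit at the saddle point, and that motion is now vibration. Four in five of 57 counted reactions of the class show a correction from +11.7 kcal/mol to +14.5 kcal/mol, median +13.4 kcal/mol; here it lies inside that range. For a further reaction of the class: its electronic barrier plus 13.4 kcal/mol, margin 1.7 kcal/mol: enough in at least four of five counted reactions. Here: 20.6 kcal/mol by the sum, 20.7 kcal/mol by the calculation: 0.1 kcal/mol apart, inside the margin.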